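What does the step `C[Si](C)(C)O[C@@H:1]1[C:6](C)=[CH:3][O:7]1>>C[Si](C)(C)O/[CH:1]=[C:6](\C)[CH:3]=[O:7]` change at its labelled atoms, and what reaction energy belongs to it? C1 carries a trimethylsilyloxy group and a hydrogen, C6 carries a methyl group, and C3 carries a hydrogen. As drawn, from left to right, this step is a four-electron ring opening of a 2H-oxete. The left side is a neutral four-membered ring of three carbons and one oxygen, with one carbon-carbon double bond inside the ring and the silyl ether oxygen outside it. The right side is a neutral open chain, an aldehyde whose carbonyl carbon C3 is joined through C6 to a silyl enol ether. The one bond that breaks is O7-C1, and with it the ring opens. The product side holds no bond between two atoms that stood apart in the reactant; the remaining changes lie in bonds already present. C6-C1 rises to a double bond. C3-C6 drops to a single bond. O7-C3 rises to a double bond. O7, a ring oxygen bonded to two carbons on the left, is the carbonyl oxygen of the aldehyde group on the right. The trimethylsilyloxy group stands on C1, one end of the new carbon-carbon double bond, and the methyl-bearing C6 links that double bond to the aldehyde group. Both reaction energies are differences between the reactant and the product, each at its lowest located minimum, product side less reactant side; throughout this class one molecule becomes another; a single level serves throughout, B3LYP-D3(BJ)/def2-SVP in the gas phase, for geometries and harmonic frequencies too. This step's reaction energy: -27.7 kcal/mol in electronic energy, -28.5 kcal/mol with zero-point energy; the correction is -0.8 kcal/mol. Every vibration keeps some energy even at absolute zero, its zero-point energy; the number of molecules stays the same, so no free motion is traded for vibration: the correction comes from vibrations that have grown stiffer or softer. Over 14,077 computed steps of every class in which one molecule becomes another (up to 26 non-hydrogen atoms), 0.0 kcal/mol is the median correction, and from -0.9 kcal/mol to +1.8 kcal/mol lie four in five; for any such step of a class not counted here the electronic reaction energy stands as the estimate; margin 1.8 kcal/mol. Set apart as this class, 319 counted steps show a median correction of -0.5 kcal/mol, with -0.9 kcal/mol to -0.2 kcal/mol for four in five; this step's own correction lies inside that range. Knowing the class sharpens the estimate: take 0.5 kcal/mol off the electronic reaction energy of a further step to reach the one with zero-point energy, margin 0.4 kcal/mol (how far that range reaches from its median); such a margin covers the correction alone and says nothing of how accurate either reaction energy is. This step by the coarser rule: -27.7 kcal/mol unchanged, against -28.5 kcal/mol from the calculation, a gap of 0.8 kcal/mol, inside that rule's margin of 1.8 kcal/mol. The class's rule, worked likewise: -27.7 kcal/mol less 0.5 kcal/mol gives -28.2 kcal/mol, 0.3 kcal/mol from the computed -28.5 kcal/mol, inside the class's margin of 0.4 kcal/mol; of the two the class's rule lands nearer.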